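Notes on this step, for later. The forecaster saw the structures, the bonds that change, the level, the medium and what was asked. It saw no number of the calculation: no energy, no length, no bond order, no charge.

The step as drawn is `COC(=O)[N-:1][N+:9](C)=[CH2:6].c1cncc([C:8]#[CH:5])c1>>COC(=O)[N:1]1[N:9](C)[CH2:6][C:8](c2cccnc2)=[CH:5]1`. As drawn, from left to right, this step is a 1,3-dipolar cycloaddition of an azomethine imine to an alkyne. Partner A is `[CH2:6]=[N+:9](C)[N-:1]C(=O)OC`, which bears N1, C6 and N9, and partner B is `[CH:5]#[C:8]c1cccnc1`, which bears C5 and C8.

Reading partner A off the drawing: N1 carries the ester group and a formal negative charge. N9 carries a methyl group and a formal positive charge, and it is double-bonded to C6, the methylene end. In partner B the triple bond runs between C8, which bears the pyridine ring, and C5, the terminal carbon with its hydrogen. Two bonds form, C6-C8 and N1-C5. C6-N9 drops to a single bond. Between C8 and C5 the product keeps a double bond. The product has a five-membered ring with the two nitrogens next to each other.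

The forecaster reasoned that a dipole of this type should have a small frontier-orbital gap toward an aryl-conjugated alkyne. From that gap it inferred the height of the barrier above the encounter complex. The forecaster reasoned that the strongest donor-acceptor interaction should drive N1-C5 and make it the shorter of the two forming bonds. It expected C6-C8 between the carbon end of the dipole and the substituted alkyne carbon to stay the longer one. The forecaster judged that making two bonds from a triple bond should be strongly exothermic. It concluded that the transition state should sit early with both forming bonds still long.

Here the level is ωB97M-V/def2-TZVP//B3LYP-D3(BJ)/def2-SVP in the gas phase, energies are told in enthalpy and a barrier is measured from the complex of the two partners, save where something else is named. The saddle point carries a single imaginary frequency of 393i cm-1. On the orbitals, the gap from the HOMO of partner A to the LUMO of partner B at B3LYP-D3(BJ)/def2-SVP, 4.7 eV, is smaller than the gap from the HOMO of partner B to the LUMO of partner A at B3LYP-D3(BJ)/def2-SVP, 5.5 eV.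

Next comes the price of bringing the partners into their saddle-point shapes. The electronic distortion energy of partner B at B3LYP-D3(BJ)/def2-SVP in the gas phase, 9.3 kcal/mol, is smaller than that of partner A, 13.8 kcal/mol.

Now the height of the barrier itself. One set of structures, the saddle point and the minima on both sides as optimised at B3LYP-D3(BJ)/def2-SVP, gives a barrier in enthalpy above the complex of the two partners in the gas phase of 13.8 kcal/mol at B3LYP-D3(BJ)/def2-SVP, 14.6 kcal/mol at M06-2X/6-31G(d), 16.1 kcal/mol at M06-2X/def2-TZVP, 16.4 kcal/mol at ωB97X-D/6-311+G(d,p) and 15.3 kcal/mol at ωB97M-V/def2-TZVP. The blind forecast of 12.5 kcal/mol for the barrier in enthalpy above the complex of the two partners at ωB97M-V/def2-TZVP//B3LYP-D3(BJ)/def2-SVP in the gas phase came out 2.8 kcal/mol too low. Over the whole step the calculation has a reaction energy of -53.9 kcal/mol at ωB97M-V/def2-TZVP//B3LYP-D3(BJ)/def2-SVP in the gas phase, in enthalpy, between the minima at the two ends of the path.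

Now the forming bonds at the saddle point, one at a time. The optimised structure has C6-C8 at 2.26 Å at the transition state. The forecast of 2.32 Å for C6-C8 came out 0.06 Å too long, which counts as a hit. The partner bond in the same structure comes out with N1-C5 at 2.20 Å. The forecast of 2.20 Å for N1-C5 came out exactly right, which counts as a hit. For scale, the product end has C6-C8 at 1.52 Å at the product end of the path and N1-C5 at 1.39 Å.

How far along is all this? The charges are IAO charges and the bond orders are of Wiberg's kind, in the IAO basis, at B3LYP-D3(BJ)/def2-SVP. The saddle point shows a C6-C8 bond order of 0.29 at the transition state and an N1-C5 bond order of 0.29. The two old bonds of the partners stand at a C6-N9 bond order of 1.43 and a C8-C5 bond order of 2.47. C6-C8 stands at 29% of its change in bond order, and N1-C5 stands at 26% of its change in bond order. At the transition state, C6-C8 and N1-C5 are about equally far along, with a synchronicity of 0.94 at the transition state. Charge moves as well: partner A has given up 0.08 e of charge at the transition state, and partner B has taken up 0.08 e of charge at the transition state. For the position on the path as a whole, the two forming bonds have made 27% of their change in bond order on average at the transition state. The blind forecast that the transition state would be early holds: this is an early transition state.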